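`[CH2:7]=[N+:8]=[N-:4].CC(C)(C)/[CH:2]=[CH:3]/[N+](=O)[O-]`

Five atoms make up the ring in which the bonds of this cycloaddition change: C7, N8 and N4 of the diazo partner `[CH2:7]=[N+:8]=[N-:4]`, and C2 and C3 of the nitroalkene `CC(C)(C)/[CH:2]=[CH:3]/[N+](=O)[O-]`. In the nitroalkene, C2 carries the tert-butyl group and C3 carries the nitro group. In the product `CC(C)(C)[C@@H:2]1[N:4]=[N:8][CH2:7][C@H:3]1[N+](=O)[O-]` the methylene carbon C7 is attached to C3, and the terminal nitrogen N4 is attached to C2. Two bonds form: C7-C3 is a new bond and N4-C2 is a new bond. Within the ring, C3-C2 drops to a single bond and C7-N8 drops to a single bond, while the two nitrogen atoms remain linked by a double bond as drawn. The product is a five-membered heterocycle with the tert-butyl and nitro groups on neighbouring ring carbons.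

The drawn structures leave several matters open. Does the path run through one stage or through several? Where on the path does the transition state lie? How far have the two new bonds come at that point, and does one of them stand further along than the other? How high is the barrier?

Two conventions are needed for what comes next. For the energies, the level is B3LYP-D3(BJ)/def2-SVP in the gas phase and the energies are given in electronic energy, unless something else is named; a barrier is counted from the complex of the two partners. For the bonds, by bond order is meant the Wiberg bond order in the IAO basis, by charge the IAO charge.

On the shape of the path, the calculation finds that the path has a single stage. The two quantities to watch along it are the separations C7-C3 and N4-C2, each with its bond order, and the energy that goes with them.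

The point of greatest interest is the top of the profile, where the two contacts can be set side by side: at 44% of the stretch of the path in which the bonds change the electronic energy at B3LYP-D3(BJ)/def2-SVP in the gas phase is 16.3 kcal/mol above the complex of the two partners, with C7-C3 at 2.23 Å (bond order 0.34), N4-C2 at 2.22 Å (0.33). This is the saddle point itself, as the transition state comes at 44% of the stretch of the path in which the bonds change. On its character, judged by how far the bond changes have come, the transition state is early. On the question of the two new bonds, at the transition state, C7-C3 and N4-C2 are about equally far along.

The height of the profile at the geometry's own level corresponds to a barrier of 16.3 kcal/mol in electronic energy above the complex of the two partners at B3LYP-D3(BJ)/def2-SVP in the gas phase. A single-point energy on the same geometries yields a barrier of 17.9 kcal/mol in electronic energy above the complex of the two partners at ωB97M-V/def2-TZVP//B3LYP-D3(BJ)/def2-SVP in the gas phase.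

Beyond the saddle point, the computed midpoints of the two bond changes are available: C7-C3 is half changed at 53% of the stretch of the path in which the bonds change, and N4-C2 is half changed at 55% of that stretch.

What remains is to look at the product side of the stretch, again at the two ring-closing contacts and at the energy relative to the starting complex: at 74% of the stretch of the path in which the bonds change the electronic energy at B3LYP-D3(BJ)/def2-SVP in the gas phase is 0.1 kcal/mol below the complex of the two partners, with C7-C3 at 1.81 Å (bond order 0.80), N4-C2 at 1.93 Å (0.71).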